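Start with the groups on the reacting atoms. The diene `CC[C:3]([CH:6]=[CH2:9])=[CH2:8]` has an ethyl group on C3, one of its two inner carbons; C6, the other inner carbon, carries a hydrogen and no other group. The ends of the diene, C8 and C9, are both unsubstituted methylene carbons, and C8 is the end attached to the ethyl-bearing C3. The alkene `O=C[C:1](Cl)=[CH2:4]` has all its substituents on one carbon: C1 holds a chlorine and a formyl group, and C4, its partner in the double bond, is an unsubstituted methylene end. So one alkene carbon carries two groups and the other carries none.

Now the bonds. Two bonds form between the molecules: C9-C4 forms and C8-C1 forms. Inside the old pi systems, C3-C8 drops to a single bond, C9-C6 drops to a single bond and C4-C1 drops to a single bond, while C6-C3 rises to a double bond. At the transition state the reacting atoms form a ring of six atoms, with the diene s-cis and the path exo.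

The product `CC[C:3]1=[CH:6][CH2:9][CH2:4][C@:1](Cl)(C=O)[CH2:8]1` is a cyclohexene, its six-membered ring running C3, C6, C9, C4, C1, C8 and back to C3, with the one ring double bond between C3 and C6. The ethyl chain is untouched and stays on C3, now an alkene carbon of the ring. The chlorine and the formyl group both stay on C1, a ring carbon with no hydrogen and a stereocentre as drawn. C8 is the single ring methylene separating C1 from C3; on the other side of the ring, C4, C9 and C6 lie between them. C9 and C4, once the unsubstituted ends of separate molecules, are now adjacent ring methylenes.

This reaction's class has a card, which rests on 39 reactions of our own computing; each is, as drawn, a Diels-Alder reaction, and has a path that joins its two ends; all of them are computed here along the path that puts the dienophile's carbonyl, cyano or nitro group exo (away from the diene's inner carbons) and places the carbon that bears it 1,3 to the diene's substituted carbon on the new ring, and pair a 2-substituted open-chain diene with a 1,1-disubstituted alkene. A barrier counts from the separated molecules; all energies are electronic, at ωB97M-V/def2-TZVP//B3LYP-D3(BJ)/def2-SVP in the gas phase. The card's barriers have a median of 17.6 kcal/mol; eight of ten lie between 15.8 kcal/mol and 18.5 kcal/mol. As an estimate for a member left out, the median of the others has a mean absolute error of 1.0 kcal/mol; for 90% of the members it lies within two kcal/mol. For this reaction the estimate, the median of the other members, is 17.6 kcal/mol. Its calculated barrier is 16.0 kcal/mol. That lies inside the span of the card's middle eight tenths. The estimate is 1.6 kcal/mol too high; this miss is larger than the card's mean error, 1.0 kcal/mol. At the saddle point, for C9-C4 eight of ten of the card's reactions have 1.99 Å to 2.11 Å, the card estimates 2.05 Å, and the calculation gives 2.02 Å; for C8-C1 eight of ten of the card's reactions have 2.45 Å to 2.64 Å, the card estimates 2.53 Å, and the calculation gives 2.61 Å. By how far its bonds have changed, this is an early transition state.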